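`[CH2:3]=[N+:5]=[N-:2].C[C:1]#[C:9]c1ccc(Br)cc1`

On the alkyne of the drawing, C9 carries the bromophenyl ring and C1 carries a methyl group. In the other molecule, C3 is a methylene end, joined to N5, which is joined to the terminal N2. The whole step reads `[CH2:3]=[N+:5]=[N-:2].C[C:1]#[C:9]c1ccc(Br)cc1>>C[C:1]1=[C:9](c2ccc(Br)cc2)[CH2:3][N:5]=[N:2]1`. The step drawn here, read from left to right, is a 1,3-dipolar cycloaddition of a diazo compound to an alkyne. Two bonds form, C3-C9 and N2-C1, and the product holds a ring of five atoms: C1, C9, C3, N5 and N2. C3-N5 drops to a single bond, and C1-C9 drops from a triple to a double bond.

What must be known about this step? Two things: how high the climb is, and how much energy the step releases. The structures alone allow only an estimate of each. The forecaster reasoned that the aryl group would activate the triple bond only mildly. It judged that the alkyne would be only moderately polarized. The forecaster expected the methyl group to help the diazo end a little. It reasoned that the weakly bound complex would add a little to the barrier. For the energy released, the forecaster reasoned that gaining two sigma bonds would make the step strongly exothermic. It thought that the triple bond would be a high-energy starting point.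

Before any number can be trusted, its terms need fixing: here the level is ωB97M-V/def2-TZVP//B3LYP-D3(BJ)/def2-SVP in the gas phase, energies are told in electronic energy and a barrier is measured from the complex of the two partners, save where something else is named. How high is the saddle point, then? The calculation finds a barrier that comes to 22.5 kcal/mol in electronic energy above the complex of the two partners at ωB97M-V/def2-TZVP//B3LYP-D3(BJ)/def2-SVP in the gas phase. The blind forecast of 16.0 kcal/mol for the barrier in electronic energy above the complex of the two partners at ωB97M-V/def2-TZVP//B3LYP-D3(BJ)/def2-SVP in the gas phase proved 6.5 kcal/mol too low.

Is that bare figure the one to quote? Adding zero-point energy yields a barrier that comes to 23.2 kcal/mol in electronic energy with zero-point energy above the complex of the two partners at ωB97M-V/def2-TZVP//B3LYP-D3(BJ)/def2-SVP in the gas phase. Enthalpy brings a barrier that comes to 21.9 kcal/mol in enthalpy above the complex of the two partners at ωB97M-V/def2-TZVP//B3LYP-D3(BJ)/def2-SVP in the gas phase. The harmonic treatment of free energy arrives at a barrier that comes to 26.8 kcal/mol in free energy (harmonic, 1 atm) above the complex of the two partners at ωB97M-V/def2-TZVP//B3LYP-D3(BJ)/def2-SVP in the gas phase. How much hangs on the low modes? Treating them after Grimme leaves a barrier that comes to 25.2 kcal/mol in free energy (low modes after Grimme, 1 atm) above the complex of the two partners at ωB97M-V/def2-TZVP//B3LYP-D3(BJ)/def2-SVP in the gas phase.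

One choice remains open to question, the reference state. The standard state says at which reference pressure or concentration each species is counted when a free energy is quoted, and for a dissolved species that reference is a fixed concentration. On that footing the harmonic route reaches a barrier that comes to 26.8 kcal/mol in free energy (harmonic, 1 M) above the complex of the two partners at ωB97M-V/def2-TZVP//B3LYP-D3(BJ)/def2-SVP in the gas phase. The route after Grimme reaches a barrier that comes to 25.2 kcal/mol in free energy (low modes after Grimme, 1 M) above the complex of the two partners at ωB97M-V/def2-TZVP//B3LYP-D3(BJ)/def2-SVP in the gas phase.

Where does the step lead? The geometry calculation reports a reaction energy of -48.0 kcal/mol in electronic energy between the minima at the two ends of the path at B3LYP-D3(BJ)/def2-SVP in the gas phase. The path ends in a reaction energy of -51.8 kcal/mol in electronic energy between the minima at the two ends of the path at ωB97M-V/def2-TZVP//B3LYP-D3(BJ)/def2-SVP in the gas phase. The blind forecast of -45.0 kcal/mol for the reaction energy in electronic energy between the minima at the two ends of the path at ωB97M-V/def2-TZVP//B3LYP-D3(BJ)/def2-SVP in the gas phase proved 6.8 kcal/mol too high.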